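The bonds to make and break in `C=[CH:4]C.[H]/N=[C:9](/C)[N:6](C)O>>C[NH:6]O.[H]/N=[C:9](/C)[C:4](=C)C`: C9-C4 forms, N6-H4 forms, C4-H4 breaks and N6-C9 breaks. What changes in this step is this: a carbon-carbon bond forms, a hydrogen-nitrogen bond forms, a carbon-hydrogen bond breaks and a carbon-nitrogen bond breaks; the class of this step holds steps that start from two molecules, taken from a public data set and computed anew, that share one pattern of such changes with it. The class takes in which changing bonds share an atom and leaves out all else in a structure; in size the members go up to 10 non-hydrogen atoms.

Propene, `C=[CH:4]C`, supplies the reacting carbon C4, its central atom. C4 carries a methyl group, a double bond to the methylene end, and H4, its single hydrogen. The other molecule, `[H]/N=[C:9](/C)[N:6](C)O`, is an amidine. Its central carbon C9 carries a methyl group, a double bond to a nitrogen with one hydrogen on it, and a single bond to N6. N6 bears a methyl group and a hydroxyl group beside C9, and it has no hydrogen of its own. At the saddle point, C4, H4, N6 and C9 make up a ring of four atoms. What is new in `[H]/N=[C:9](/C)[C:4](=C)C` is the carbon-carbon link: C4 now bears C9 where it bore H4, and an alkene carbon stands directly on an imine carbon. What is new in `C[NH:6]O`, a methylhydroxylamine, is the hydrogen on N6, which is H4 and stands where C9 stood.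

Gas phase, electronic energies, barriers from the separated molecules; the geometries come from B3LYP-D3(BJ)/def2-SVP. This step's barrier reads 81.7 kcal/mol at M06-2X/def2-TZVP and 82.3 kcal/mol at ωB97M-V/def2-TZVP, a move by +0.6 kcal/mol. That move has a median of 0.0 kcal/mol in its class (130 steps computed alike) and runs from -0.9 kcal/mol to +0.5 kcal/mol in eight of ten: this step lies over the upper end of that span. A small median move, 0.0 kcal/mol: the allowance is what to mind; for a next step of this class computed alike, add the class's median to its barrier at M06-2X/def2-TZVP and allow 0.9 kcal/mol either way for the barrier at ωB97M-V/def2-TZVP: eight of ten or more of the counted steps lay inside. This step's own barriers, 81.7 kcal/mol at M06-2X/def2-TZVP and 82.3 kcal/mol at ωB97M-V/def2-TZVP, differ by 0.6 kcal/mol; once the median is added the distance is 0.6 kcal/mol (the sum: 81.7 kcal/mol): within the allowance; the allowance is the longer of the span's two sides from the median, so a step beyond the end nearer the median can still lie within the allowance. The 130 steps counted include this step.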